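On seeing the structures, the forecaster thought of a single four-centre rearrangement in which an ethyl group changes hands and carbon dioxide is expelled. What can be read off the drawing without any number? The reactant is `[H]/N=[N:4]\[C:1](=O)[O:9][CH2:7]C`. The products are `[H]/N=[N:4]\[CH2:7]C` and `O=[C:1]=[O:9]`. C7-N4 forms, C7-O9 breaks and C1-N4 breaks. The reacting atoms N4, C1, O9 and C7 make a ring of four at the transition state.

What did the forecaster make of that ring? The forecaster reasoned that so small a ring would force poor overlap. It reasoned that the nitrogen lone pair would have to attack the methylene carbon from the front while the bond to oxygen was still partly intact. The forecaster judged such an alkyl transfer to be costly in itself. It thought that a primary ethyl group would offer no support for positive charge developing on the migrating carbon. The forecaster held that the diazene nitrogen would be a weak nucleophile because its lone pair was partly shared with the neighbouring carbonyl group, but that reason is probably mistaken: the lone pair lies in the plane of the diazene unit and is not delocalised as an amide's is. The loss of carbon dioxide was expected to help only beyond the saddle point. From all this the forecaster concluded that the barrier would be high.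

And the geometry? The forecaster pictured the migrating carbon roughly between the two atoms that exchange it. It expected that carbon to stay closer to the oxygen than to the nitrogen because it thought the oxygen bond the stronger anchor. With making and breaking both expected to be equally advanced, the forecaster concluded that the transition state would be central.

Where does the migrating carbon stand at the saddle point? The calculation gives lengths of 2.34 Å for C7-N4 and 2.25 Å for C7-O9 and 1.58 Å for C1-N4 at the transition state.

Distances alone do not say what remains of a bond, and a convention is needed here: the charges are IAO charges and the bond orders are of Wiberg's kind, in the IAO basis, at B3LYP-D3(BJ)/def2-SVP on the data set's geometries. For the carbon that changes hands the calculation gives a C7-N4 bond order of 0.31 at the transition state and a C7-O9 bond order of 0.32. For the carbon dioxide fragment it gives a C1-N4 bond order of 0.75 and a C1-O9 bond order of 1.46. How far has each bond come? C7-O9 stands at 65% of its change in bond order, C7-N4 stands at 30% of its change in bond order, and C1-N4 stands at 26% of its change in bond order. At the migrating carbon, breaking is thus ahead of making, whereas the forecaster had expected the two to be equally advanced. On the two breaking bonds: at the transition state, C1-N4 is less advanced than C7-O9. On the whole set: on average the three forming and breaking bonds stand at 40% of their change in bond order at the transition state. Does charge gather on the ethyl carbon? The calculation gives a charge of -0.04 e on C7 and a charge of -0.47 e on O9.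

How high is the saddle point? An energy needs its convention stated: the level is B3LYP-D3/TZVP in the gas phase and the energies are given in electronic energy, unless something else is named; a barrier is counted from the reactant as the data set optimised it on its own. The energies are the RGD1 data set's own, at B3LYP-D3/TZVP; the set assigned the saddle point to this reaction with a trained classifier and reports no path followed from it at a DFT level; bond orders and charges are ours, at B3LYP-D3(BJ)/def2-SVP on the data set's geometries. The calculation gives a barrier of 45.6 kcal/mol in electronic energy at B3LYP-D3/TZVP in the gas phase (above the reactant as the data set optimised it on its own). What does the expulsion of carbon dioxide yield? The calculation gives a reaction energy of -16.5 kcal/mol in electronic energy at B3LYP-D3/TZVP in the gas phase (between the molecules of the two sides, each as the data set optimised it on its own). For the way back it gives a reverse barrier of 62.1 kcal/mol in electronic energy at B3LYP-D3/TZVP in the gas phase (above the separate products, each as the data set optimised it on its own).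

Now the verdicts, item by item. On the height: the blind forecast of 42.0 kcal/mol for the barrier in electronic energy at B3LYP-D3/TZVP in the gas phase (above the reactant as the data set optimised it on its own) came out 3.6 kcal/mol too low. On the forming bond: the blind forecast of 2.10 Å for C7-N4 at the transition state came out 0.24 Å too short. On the breaking bond to oxygen: the forecast of 1.98 Å for C7-O9 came out 0.27 Å too short. On the character of the saddle point: the blind forecast that the transition state would be central holds: the transition state is central.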